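How far does the barrier of a step like this one shift from one kind of calculation to another, and what should I allow for on the next step of its kind?

Start by reading the groups off the drawing: in `C[CH:4](C)[CH:3]=O.C[CH:7](C)O>>C[C:7](C)(O)[CH:3]=O.C[CH2:4]C`, the aldehyde carbon C3 sits on C4, and a hydroxyl group sits on C7. This step is classed by the bonds that change in it: a carbon-carbon bond forms, a carbon-hydrogen bond forms, a carbon-carbon bond breaks and a carbon-hydrogen bond breaks; the other members are steps that start from two molecules, taken from a public data set and computed anew, that share this pattern. Membership goes by the changing bonds and by which of them share an atom, not by what else the molecules bear; the largest member has 10 non-hydrogen atoms.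

One molecule is an aldehyde: C4 carries two methyl groups, one hydrogen and C3, and C3 carries its own hydrogen and a doubly bonded oxygen. The other molecule is a secondary alcohol: C7 carries two methyl groups, the hydroxyl group and the hydrogen H7. C4-C3 breaks and C7-H7 breaks; C7-C3 forms and H7-C4 forms. At the saddle point the reacting atoms C3, C4, H7 and C7 form a ring of four atoms. The new C7-C3 bond gives a hydroxy aldehyde in which C7 bears two methyl groups, the hydroxyl group and the formyl group; the new H7-C4 bond gives propane, with C4 now bearing two methyl groups and two hydrogens.

Both barriers are electronic energies in the gas phase, counted from the separated molecules, on geometries from B3LYP-D3(BJ)/def2-SVP. From M06-2X/def2-TZVP to ωB97M-V/def2-TZVP this step's barrier goes from 80.1 kcal/mol to 81.8 kcal/mol: by +1.7 kcal/mol. Its class, 86 steps computed alike, has a median of +1.5 kcal/mol for that change, with eight of ten from +0.8 kcal/mol to +1.9 kcal/mol: this step lies inside that span. The rule to carry over to a next step of this class computed alike: barrier at M06-2X/def2-TZVP plus the class's median gives the barrier at ωB97M-V/def2-TZVP, within 0.7 kcal/mol for eight of ten or more of the steps counted. Taken as it is, this step's barrier at M06-2X/def2-TZVP misses the one at ωB97M-V/def2-TZVP by 1.7 kcal/mol; adding the median gives 81.6 kcal/mol and leaves 0.2 kcal/mol: within the allowance. The 86 steps counted include this step.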